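How high is the barrier of this step, and what number does each level of theory give for it?

Let us begin with the bonds that have to be made, on the reaction as drawn: `Br[C:8]([CH:7]=[CH2:6])=[CH2:5].c1cc(C[CH:3]=[O:1])co1>>Br[C:8]1=[CH:7][CH2:6][O:1][C@@H:3](Cc2ccoc2)[CH2:5]1`. Two new bonds form, C5-C3 and C6-O1. C5 and C6 are the two methylene ends of the diene `[CH2:6]=[CH:7][C:8](=[CH2:5])Br`, and C3 and O1 are the carbon and the oxygen of the carbonyl group in `[O:1]=[CH:3]Cc1ccoc1`. No bond is drawn as broken outright; what is given up is double-bond character. C3-O1 drops to a single bond, C5-C8 drops to a single bond and C7-C6 drops to a single bond, while C8-C7 rises to a double bond. The bromine stays on C8, the side chain with the furan ring stays on C3, and a ring of six atoms closes in `BrC1=CCO[C@@H](Cc2ccoc2)C1`. The step drawn here, read from left to right, is a hetero-Diels-Alder reaction of a diene with a heterodienophile.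

The saddle point of this step is endo, and its reacting atoms form a ring of six atoms. That saddle point and the minima on both sides were optimised at B3LYP-D3(BJ)/def2-SVP in gas phase; each other level is a single point on those geometries. How high is the barrier at the geometry's own level? What does each other level give for it? And what do the levels give for the energy of the whole step?

Here the level is B3LYP-D3(BJ)/def2-SVP in the gas phase, energies are told in electronic energy and a barrier is measured from the separated molecules, save where something else is named. For the climb to the saddle point, the calculation arrives at a 17.3 kcal/mol barrier above the separated molecules, in electronic energy at B3LYP-D3(BJ)/def2-SVP in the gas phase. Next comes a 26.8 kcal/mol barrier above the separated molecules, in electronic energy at B3LYP/def2-SVP//B3LYP-D3(BJ)/def2-SVP in the gas phase. The third level in our series yields a 19.7 kcal/mol barrier above the separated molecules, in electronic energy at M06-2X/6-31G(d)//B3LYP-D3(BJ)/def2-SVP in the gas phase. The series closes with a 24.5 kcal/mol barrier above the separated molecules, in electronic energy at ωB97X-D/def2-TZVP//B3LYP-D3(BJ)/def2-SVP in the gas phase.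

Now the other end of the path, the product against the reactants. The geometry's own level yields a -29.4 kcal/mol reaction energy between the separate, relaxed molecules of the two sides, in electronic energy at B3LYP-D3(BJ)/def2-SVP in the gas phase. Next comes a -23.1 kcal/mol reaction energy between the separate, relaxed molecules of the two sides, in electronic energy at B3LYP/def2-SVP//B3LYP-D3(BJ)/def2-SVP in the gas phase. The third level gives a -36.2 kcal/mol reaction energy between the separate, relaxed molecules of the two sides, in electronic energy at M06-2X/6-31G(d)//B3LYP-D3(BJ)/def2-SVP in the gas phase. The series closes with a -29.1 kcal/mol reaction energy between the separate, relaxed molecules of the two sides, in electronic energy at ωB97X-D/def2-TZVP//B3LYP-D3(BJ)/def2-SVP in the gas phase.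

Back to the barrier, to set each level against the geometry's own, in the order we have used. From B3LYP-D3(BJ)/def2-SVP to B3LYP/def2-SVP//B3LYP-D3(BJ)/def2-SVP the barrier, counted from the separated molecules, rises by 9.5 kcal/mol; both barriers are in electronic energy in the gas phase. For the third level, from B3LYP-D3(BJ)/def2-SVP to M06-2X/6-31G(d)//B3LYP-D3(BJ)/def2-SVP the barrier, counted from the separated molecules, rises by 2.4 kcal/mol; both barriers are in electronic energy in the gas phase. And for the last one, from B3LYP-D3(BJ)/def2-SVP to ωB97X-D/def2-TZVP//B3LYP-D3(BJ)/def2-SVP the barrier, counted from the separated molecules, rises by 7.2 kcal/mol; both barriers are in electronic energy in the gas phase.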